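Which bonds have to be made and broken in the step `CC[C:7](CC)=[O+:4][O-:6].N#CCC[NH2:2]>>CC[C:7](CC)([O:4][OH:6])[NH:2]CCC#N`, and what sits at the reacting atoms on each side? The step drawn here, read from left to right, is an addition of an N-H bond across a carbonyl oxide.

C7-N2 and O6-H2 have to be made, and N2-H2 has to be broken. H2 passes from N2 to O6. The left side holds two molecules. In the carbonyl oxide, C7 bears two ethyl groups and is joined by a double bond to O4; O4 carries a formal positive charge and is bonded to O6, which carries a formal negative charge. The partner is an amine: N2 bears H2, a second hydrogen and a chain of two methylene groups that ends in a cyano group. The right side holds one molecule, in which the new bond C7-N2 links the two reactants. C7-O4 drops to a single bond, and the formal charges on O4 and O6 are gone. C7 now has four neighbours: the two ethyl groups, O4 and N2. O6 ends a hydroperoxide group on C7, with H2 as its terminal atom. N2 is now a secondary amine nitrogen, bearing C7, one hydrogen and the cyano-ended chain.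

Reaction energies are differences between the separate, relaxed molecules of the two sides; one set of geometries, optimised at B3LYP-D3(BJ)/def2-SVP, serves both levels; electronic energies in the gas phase are used throughout. This step's reaction energy reads -44.0 kcal/mol at B3LYP-D3(BJ)/def2-SVP and -36.0 kcal/mol at B3LYP-D3(BJ)/def2-TZVP; the shift is +8.0 kcal/mol. In this class, with 41 steps counted, the shift has a median of +8.1 kcal/mol, eight of ten from +7.1 kcal/mol to +9.2 kcal/mol; among those counted, this step lies inside that span. As to a further step of the class, add 8.1 kcal/mol to the value at B3LYP-D3(BJ)/def2-SVP, and the result estimates that step's reaction energy at B3LYP-D3(BJ)/def2-TZVP, usually to within 1.1 kcal/mol (how far that span reaches from its median); such a margin covers the move from one level to the other and says nothing of the error left at the second. This step by the rule: -44.0 kcal/mol plus 8.1 kcal/mol comes to -35.9 kcal/mol; the calculation at B3LYP-D3(BJ)/def2-TZVP has -36.0 kcal/mol; the two values lie 0.1 kcal/mol apart, inside the margin; if the 8.1 kcal/mol is left out, the gap comes to 8.0 kcal/mol.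

How often such an estimate holds was counted on some computed cases of the class; for further cases it may hold less often.

For steps of this kind the more reliable ωB97M-V/def2-TZVP puts the reaction energy about 8 kcal/mol lower than B3LYP-D3(BJ)/def2-TZVP does, which would make it about -44 kcal/mol for this step.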